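Let us start with what is drawn: `C[C:4](=[O:9])[C@H:5](c1ccco1)[SiH3:6]`. C5 carries a furan ring, the silyl group at Si6 and one hydrogen, and it is bonded to C4. That carbon is the carbonyl carbon, with a methyl group and O9 on it. The silicon has only hydrogens besides C5. Two carbons lie between Si6 and O9 in the drawing.

The step moves silicon from carbon to oxygen: `C[C:4](=[O:9])[C@H:5](c1ccco1)[SiH3:6]>>C/[C:4]([O:9][SiH3:6])=[CH:5]/c1ccco1`. Si6-C5 breaks and Si6-O9 forms in the same step, while C5-C4 rises to a double bond and C4-O9 drops to a single bond. Here comes the fork. The mirror image of the reactant, `CC(=O)[C@H]([SiH3])c1ccco1`, makes and breaks the very same bonds, and either enantiomer can take either path: the fork lies in the geometry of the new double bond. The two paths go by the name of the alkene they end at: the Z-alkene `C/C(=C/c1ccco1)O[SiH3]` and the E-alkene `C/C(=C\c1ccco1)O[SiH3]`.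

What would the structures alone lead us to think? The forecaster reasoned that the furan ring on the E-alkene path would have to lie next to the methyl group across the developing double bond. It expected repulsion there, and it thought that the ring would twist out of conjugation. On the Z-alkene path the forecaster expected the ring to sit on the side of the oxygen. The forecaster argued that the small silyl group would let the ring stay coplanar and keep its conjugation. The forecaster reasoned that the transition state would mirror the relative stabilities of the two products, and it judged that the Z-alkene product should be the more stable. The forecaster expected that the Z-alkene path would have the lower barrier, and it guessed a definite gap between the two paths.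

For the energies, the level is ωB97M-V/def2-TZVP//B3LYP-D3(BJ)/def2-SVP in the gas phase and the energies are given in electronic energy, unless something else is named; a barrier is counted from the reactant at its lowest located minimum. The blind forecast that the Z-alkene path would have the lower barrier does not hold: the barrier in electronic energy above the reactant at its lowest located minimum at ωB97M-V/def2-TZVP//B3LYP-D3(BJ)/def2-SVP in the gas phase on the E-alkene path, 23.8 kcal/mol, is lower than that on the Z-alkene path, 29.8 kcal/mol. On the size of the separation, the blind forecast of 1.8 kcal/mol for the gap by which the Z-alkene path would lie below the other, both barriers taken in electronic energy above the reactant at its lowest located minimum at ωB97M-V/def2-TZVP//B3LYP-D3(BJ)/def2-SVP in the gas phase, came out 7.8 kcal/mol too large.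

Now we walk each path up to its saddle point and look at the bonds in the act of changing. We take the Z-alkene path to begin with. The optimised structure there has Si6-O9 at 1.95 Å and Si6-C5 at 2.30 Å at the Z-alkene transition state. To judge progress, the bond orders are of Wiberg's kind, in the IAO basis, at B3LYP-D3(BJ)/def2-SVP. In the calculation, at the Z-alkene transition state, Si6-C5 and Si6-O9 are about equally far along. We turn to the E-alkene path, whose saddle point has Si6-O9 at 1.94 Å and Si6-C5 at 2.26 Å at the E-alkene transition state. On the same question, Si6-C5 and Si6-O9 are about equally far along at the E-alkene transition state. For the place of the saddle point along the way, the transition state is central in both paths.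

With both saddle points on the board, we set the two paths against their common zero. The barrier in electronic energy above the reactant at its lowest located minimum at ωB97M-V/def2-TZVP//B3LYP-D3(BJ)/def2-SVP in the gas phase of the E-alkene path lies 6.0 kcal/mol below that of the Z-alkene path, and the E-alkene path is favoured over the Z-alkene path, of the paths computed.

What tells the two saddle points apart? The two paths are about the same in the Si6-O9 distance, the mean share of their change in bond order that the two forming and breaking bonds have made and the synchronicity, all at the transition state. Then we look at the breaking bond, where Si6-C5 at the E-alkene transition state, 2.26 Å, is shorter than that bond at the Z-alkene transition state, 2.30 Å.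

And the two product sides? The reaction energy in electronic energy between the separate, relaxed molecules of the two sides at ωB97M-V/def2-TZVP//B3LYP-D3(BJ)/def2-SVP in the gas phase on the Z-alkene path, -10.6 kcal/mol, and that on the E-alkene path, -10.2 kcal/mol, are about the same.

One last look, at the level of the geometries: the barrier in electronic energy above the reactant at its lowest located minimum at B3LYP-D3(BJ)/def2-SVP in the gas phase on the E-alkene path, 26.2 kcal/mol, is lower than that on the Z-alkene path, 32.5 kcal/mol.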